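Start with the groups in the drawing, `N#C[C:1]1=[C:2](Br)[C@@H:6]2O[C@H:8]1[CH:5]=[CH:3]2>>N#C[c:1]1[c:2](Br)[cH:6]o[cH:8]1.[CH:3]#[CH:5]`: a cyano group sits on C1 and a bromine on C2, and these two carbons stand next to the reacting atoms C8 and C6.

As drawn, from left to right, this step is a retro-Diels-Alder loss of an alkyne from a 7-oxanorbornadiene to a furan.

What do you have on the left? One molecule, `N#C[C:1]1=[C:2](Br)[C@@H:6]2O[C@H:8]1[CH:5]=[CH:3]2`, a bicycle with C6 and C8 as its bridgeheads. An oxygen bridges them, the C2-C1 double bond links them on one side, and the C5-C3 double bond links them on the other.

And on the right? Two molecules. One is the furan `N#C[c:1]1[c:2](Br)[cH:6]o[cH:8]1`, whose five-membered ring carries the cyano group and the bromine on adjacent carbons. The other is the alkyne `[CH:3]#[CH:5]`, made of C3 and C5.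

Which bonds are gone? C6-C3 breaks and C8-C5 breaks, and these two cuts release the C3 and C5 unit from the bicycle.

Which bonds are new? No new link joins two atoms that were apart on the left; the change lies in the bond orders. With the furan written in alternating bonds, C6-C2 rises to a double bond, C1-C8 rises to a double bond, and C2-C1 drops to a single bond. C5-C3 rises to a triple bond.

What else sits at the reacting atoms? One hydrogen stands on each of C3, C5, C6 and C8, and the bridging oxygen stands on C6 and C8.

Both reaction energies are differences between the separate, relaxed molecules of the two sides, product side less reactant side; in this class one molecule becomes two; a single level serves throughout, B3LYP-D3(BJ)/def2-SVP in the gas phase, for geometries and harmonic frequencies too; free energies are for ideal gases at 298.15 K, each species at 1 atm. A correction of -15.1 kcal/mol leads from this step's reaction energy of 18.9 kcal/mol in electronic energy to 3.8 kcal/mol in free energy. The entropy term alone comes to -12.3 kcal/mol: two molecules move and turn freely where one did, and what was vibration is now free motion; the remaining -2.8 kcal/mol of the correction comes from zero-point energy and thermal enthalpy. Whatever the class, over 8,144 computed steps in which one molecule becomes two, the largest with 24 non-hydrogen atoms, the middle one of the corrections is -15.1 kcal/mol; four in five stay between -17.1 kcal/mol and -13.3 kcal/mol; a step of an unknown class can go by this: take 15.1 kcal/mol off its electronic reaction energy, give or take 2.0 kcal/mol. That margin comes from the steps counted, most of which lose a small molecule, and does not hold for every class: many steps that split a molecule take off about 18 kcal/mol. The 242 steps counted for this class have their median correction at -15.6 kcal/mol, and four in five of the corrections lie between -17.3 kcal/mol and -14.8 kcal/mol; this step's own correction lies inside that range. To estimate the reaction energy in free energy of a further step of this class, take 15.6 kcal/mol off its electronic reaction energy and allow 1.7 kcal/mol (how far that range reaches from its median); a margin here is on the correction alone, not on the reaction energy's own accuracy. On this step the rule by the count of molecules gives 3.8 kcal/mol, which is the computed value to the tenth. With the class's median instead, 18.9 kcal/mol less 15.6 kcal/mol makes 3.3 kcal/mol, 0.5 kcal/mol away from the computed 3.8 kcal/mol, inside the class's margin of 1.7 kcal/mol; on this step the rule by the count of molecules is the closer of the two.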